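Here is the step as I read it: `O=[C:6]([N:7]=[N+:5]=[N-:2])[c:1]1cccc(-c2ccoc2)c1>>[N:2]#[N:5].O=[C:6]=[N:7][c:1]1cccc(-c2ccoc2)c1`. C1-N7 has to form. C1-C6 has to break, and N7-N5 breaks too. C6-N7 rises to a double bond. N5-N2 is drawn double on the left and triple on the right. C1 is a carbon of the benzene ring. It carries C6 on the left and N7 on the right, so the aryl group has moved from carbon to nitrogen. One molecule goes in, and two come out: the isocyanate and molecular nitrogen. The five-membered oxygen ring carries no labels, so I leave it out of my bookkeeping.

The step drawn here, read from left to right, is a Curtius rearrangement.

I need a saddle point for this shift. It was optimised at B3LYP-D3(BJ)/def2-SVP in gas phase, along with the minima on both sides. Every other level here is a single point on those geometries. So I have three questions. How high is the saddle point at each level? What does the reaction energy come to at each? By how much does each barrier differ from the one at the geometry's own level?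

What follows is electronic energy at B3LYP-D3(BJ)/def2-SVP in the gas phase wherever nothing else is named, with each barrier counted from the reactant at its lowest located minimum.

I begin at the geometry's own level, where the calculation has a barrier of 41.1 kcal/mol in electronic energy above the reactant at its lowest located minimum at B3LYP-D3(BJ)/def2-SVP in the gas phase. Next I swap only the basis set, which brings a barrier of 35.8 kcal/mol in electronic energy above the reactant at its lowest located minimum at B3LYP-D3(BJ)/6-31G(d)//B3LYP-D3(BJ)/def2-SVP in the gas phase. Then I restore the original basis set and swap the method, and the single point carries a barrier of 46.0 kcal/mol in electronic energy above the reactant at its lowest located minimum at PBE0-D3(BJ)/def2-SVP//B3LYP-D3(BJ)/def2-SVP in the gas phase. The remaining level differs in both method and basis set, and there I note a barrier of 34.7 kcal/mol in electronic energy above the reactant at its lowest located minimum at M06-2X/6-311+G(d,p)//B3LYP-D3(BJ)/def2-SVP in the gas phase.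

Now I turn to the other end of the step, with the two products apart. The geometry's own level has a reaction energy in electronic energy between the separate, relaxed molecules of the two sides at B3LYP-D3(BJ)/def2-SVP in the gas phase that comes to -43.9 kcal/mol. The swapped basis set brings a reaction energy in electronic energy between the separate, relaxed molecules of the two sides at B3LYP-D3(BJ)/6-31G(d)//B3LYP-D3(BJ)/def2-SVP in the gas phase that comes to -44.0 kcal/mol. The swapped method carries a reaction energy in electronic energy between the separate, relaxed molecules of the two sides at PBE0-D3(BJ)/def2-SVP//B3LYP-D3(BJ)/def2-SVP in the gas phase that comes to -39.9 kcal/mol. The remaining level has a reaction energy in electronic energy between the separate, relaxed molecules of the two sides at M06-2X/6-311+G(d,p)//B3LYP-D3(BJ)/def2-SVP in the gas phase that comes to -53.2 kcal/mol.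

That leaves my third question, and I keep the same order. For the basis set, going from B3LYP-D3(BJ)/def2-SVP to B3LYP-D3(BJ)/6-31G(d)//B3LYP-D3(BJ)/def2-SVP, in electronic energy in the gas phase, lowers the barrier, counted from the reactant at its lowest located minimum, by 5.2 kcal/mol. For the method, going from B3LYP-D3(BJ)/def2-SVP to PBE0-D3(BJ)/def2-SVP//B3LYP-D3(BJ)/def2-SVP, in electronic energy in the gas phase, raises the barrier, counted from the reactant at its lowest located minimum, by 4.9 kcal/mol. For the level that differs in both, going from B3LYP-D3(BJ)/def2-SVP to M06-2X/6-311+G(d,p)//B3LYP-D3(BJ)/def2-SVP, in electronic energy in the gas phase, lowers the barrier, counted from the reactant at its lowest located minimum, by 6.3 kcal/mol.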